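The bonds to be made and broken carry their atom labels in the reaction as drawn: `CC(=O)O[CH2:3][C:9]1([N+:4](=[O:2])[O-:1])CCCCC1>>CC(=O)O[CH:3]=[C:9]1CCCCC1.[N:4](=[O:2])[OH:1]`. The step drawn here, read from left to right, is a five-centre loss of nitrous acid from a nitroalkane. H3-O1 forms, and H3-C3 and C9-N4 break. The reactant is a cyclohexane with both of its substituents on one ring carbon, C9. That carbon bears the nitro group through N4 and the side-chain carbon C3, and it carries no hydrogen. C3 is a methylene carbon: it holds H3, a second hydrogen and the single-bonded oxygen of an acetate ester. In the nitro group, N4 carries the formal positive charge, O1 is the oxygen with the formal negative charge and O2 is the doubly bonded oxygen. H3 starts on C3, one bond from C9, and O1 stands two bonds from C9 on the other side. In the organic product, C3-C9 rises to a double bond, which runs from the six-membered ring out to C3, and C3 now bears one hydrogen beside the ester oxygen. The second product is neutral, with the former H3 now on O1.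

Counted from the reactant at its lowest located minimum: electronic energies, gas phase, geometries from B3LYP-D3(BJ)/def2-SVP throughout. 54.1 kcal/mol at M06-2X/def2-TZVP, 51.8 kcal/mol at ωB97M-V/def2-TZVP: this step's barrier moves by -2.3 kcal/mol between the two. In its class 94 steps are computed alike, median move -1.5 kcal/mol; eight of ten are found in the span from -1.8 kcal/mol to -1.0 kcal/mol: this step lies under the lower end of that span. On a next step computed alike the M06-2X/def2-TZVP barrier and the class's median together estimate the barrier that ωB97M-V/def2-TZVP would give, allowance 0.5 kcal/mol: of the steps counted, eight of ten or more bear that out. With no median added, this step's two barriers, 54.1 kcal/mol and 51.8 kcal/mol, are 2.3 kcal/mol apart; the sum with the median is 52.6 kcal/mol, 0.8 kcal/mol the distance left: outside the allowance. This step is itself among the 94 steps counted.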